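`COC[N:5]=[N+:1]=[N-:6].C[C:9]#[C:4]Br`

Student: When the azide and the bromoalkyne close up to the triazole, where on the path does the top lie, and how do the two new bonds get there?

Tutor: Let us begin with the bonds themselves. N5-C9 forms and N6-C4 forms; these are the two new bonds, and no bond breaks outright. The azide is `COC[N:5]=[N+:1]=[N-:6]`. N5 is the nitrogen that carries the methoxymethyl group, N1 is the central nitrogen with the formal positive charge, and N6 is the terminal nitrogen with the formal negative charge. The alkyne is `C[C:9]#[C:4]Br`. C9 bears the methyl group and C4 bears the bromine. In the product, `COC[n:5]1[n:1][n:6][c:4](Br)[c:9]1C`, the substituted nitrogen N5 is joined to the methyl-bearing carbon C9, and the terminal nitrogen N6 is joined to the brominated carbon C4. The ring of the product as drawn has five members: three nitrogens and two carbons. At the transition state the reacting atoms likewise form a ring of five atoms.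

That leaves several questions open. How long are the two forming bonds at the start of the stretch in which the bonds change? Where in that stretch does the transition state lie? Which of the two new bonds has come further there? And how high is the barrier?

Two conventions are needed to follow the path. On energies: unless something else is named, an energy here is an electronic energy at B3LYP-D3(BJ)/def2-SVP in the gas phase, and a barrier is counted from the complex of the two partners. On the electronic measures: charges are IAO charges and bond orders are Wiberg bond orders in the IAO basis.

Now walk along the path from the reactant end, and look at the two gaps between the ends of the azide and the two alkyne carbons. 1% into the stretch of the path in which the bonds change, the electronic energy at B3LYP-D3(BJ)/def2-SVP in the gas phase stands at 15.2 kcal/mol above the complex of the two partners; N5-C9 is 2.48 Å long (bond order 0.07), N6-C4 is 2.55 Å long (0.07).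

The next thing to look at is the top of the energy profile, with the same two distances and their bond orders. As for its place, the transition state comes at 27% of the stretch of the path in which the bonds change. There the calculation finds this: 27% into the stretch of the path in which the bonds change, the electronic energy at B3LYP-D3(BJ)/def2-SVP in the gas phase stands at 21.4 kcal/mol above the complex of the two partners; N5-C9 is 2.23 Å long (bond order 0.25), N6-C4 is 2.22 Å long (0.27).

You asked how the two new bonds compare at that point. By the computed bond orders, N6-C4 and N5-C9 are about equally far along at the transition state. As for the character of the saddle point, judged by how far the bond changes have come, the transition state is early. Over the whole stretch, along the path the bonds change in one stage.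

What remains is the height of the climb. The path's own top corresponds to a 21.4 kcal/mol barrier in electronic energy above the complex of the two partners at B3LYP-D3(BJ)/def2-SVP in the gas phase. A single-point energy on the same geometries yields a 24.9 kcal/mol barrier in electronic energy above the complex of the two partners at ωB97M-V/def2-TZVP//B3LYP-D3(BJ)/def2-SVP in the gas phase.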